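What the forecaster could see was the pair of drawn molecules, the list of bonds that change, and the level and medium of the calculation to come; what it could not see was any number from it. The reaction is `C[CH:5]=[CH2:6].C[CH:8](O)[NH2:4]>>[H]/[N:4]=[C:8](/C)O.C[CH2:5][CH3:6]`. As drawn, C8 carries a methyl group, a hydroxyl group, the hydrogen H8 and the amino nitrogen N4, which in turn carries H4. The alkene has a methyl group on C5 and an unsubstituted end at C6. In the step, C5-H8 forms and C6-H4 forms, while H8-C8 breaks and H4-N4 breaks. C8-N4 rises to a double bond, and C5-C6 drops to a single bond. The reacting atoms make up a ring of six atoms at the saddle point. For what comes below, partner A is `C[CH:8]([NH2:4])O`, which bears H8, N4, H4 and C8, and partner B is `[CH2:6]=[CH:5]C`, which bears C5 and C6.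

The forecaster pictured a double transfer of hydrogen around this ring in one pass. It reasoned that H8 would be loosely bound and hydride-like because C8 bears both oxygen and nitrogen. The lone pairs on these two atoms were expected to ease the departure of H8. The forecaster judged the nitrogen-hydrogen bond to be an ordinary one, and it thought that its cleavage would be the more demanding part. The forecaster argued that two sigma bonds would have to stretch at once in a ring of light atoms, so that a neutral donor of this kind should still face a considerable climb. The saddle point itself was expected to be central. The forecaster thought that the new bond from C5 to H8 would still be somewhat long there, and that the bond from N4 to H4 would be stretched only slightly.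

Geometry comes first. The optimised saddle point has a single imaginary frequency of 1536i cm-1, and in it the hydrogen leaving C8 is found with C5-H8 at 1.33 Å at the transition state. On this distance, the forecast of 1.45 Å for C5-H8 was 0.12 Å too long, which counts as a hit. The same hydrogen shows H8-C8 at 1.39 Å, against H8-C8 at 1.11 Å at the reactant end of the path. At the other hydrogen, the structure has H4-N4 at 1.21 Å at the transition state, where the starting molecule had H4-N4 at 1.02 Å at the reactant end of the path. The blind forecast of 1.30 Å for H4-N4 at the transition state was 0.09 Å too long, which counts as a hit. Its new contact is C6-H4 at 1.49 Å.

How far each bond has come is a matter of bond orders; here the bond orders are of Wiberg's kind, in the IAO basis and the charges are IAO charges, at B3LYP-D3(BJ)/def2-SVP. By this count C5-H8 stands at 53% of its change in bond order at the transition state, and H8-C8 stands at 54% of its change in bond order. For the second hydrogen, C6-H4 stands at 37% of its change in bond order, and H4-N4 stands at 37% of its change in bond order. Over the whole ring, the four forming and breaking bonds have made 45% of their change in bond order on average, and the analysis assigns a synchronicity of 0.88 at the transition state. As to where the saddle point lies along the path, the blind forecast that the transition state would be central holds: the transition state is central.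

The height of the climb remains. A convention is needed for it: unless something else is named, an energy here is an electronic energy at ωB97M-V/def2-TZVP on geometries from B3LYP-D3(BJ)/def2-SVP in the gas phase, and a barrier is counted from the separated molecules. At the level of the geometries the cost can be taken apart, and the 45.7 kcal/mol of electronic energy to distort partner A, the 16.9 kcal/mol of electronic energy to distort partner B and the electronic interaction energy of -28.7 kcal/mol between them add up to the barrier of 33.9 kcal/mol in electronic energy above the separated molecules at B3LYP-D3(BJ)/def2-SVP in the gas phase. A second functional on the same structures yields a 44.4 kcal/mol barrier in electronic energy above the separated molecules at M06-2X/def2-TZVP//B3LYP-D3(BJ)/def2-SVP in the gas phase. The reference value for this step is a 44.9 kcal/mol barrier in electronic energy above the separated molecules at ωB97M-V/def2-TZVP//B3LYP-D3(BJ)/def2-SVP in the gas phase. Against that figure, the blind forecast of 42.0 kcal/mol for the barrier in electronic energy above the separated molecules at ωB97M-V/def2-TZVP//B3LYP-D3(BJ)/def2-SVP in the gas phase was 2.9 kcal/mol too low.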